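Bonds to track in `C[C@@]1(C2CC2)C[C@:3]2(C)[N:2]=[CH:5][C@H:4]1[N:1]=[N:9]2>>C[C@@]1(C2CC2)C[C:3](C)=[N:2][CH:5]=[CH:4]1.[N:1]#[N:9]`: C3-N9 breaks and N1-C4 breaks, and those are the only two bonds lost outright. Nothing forms between atoms that start apart; the rest is changes of order. C3-N2 rises to a double bond, C4-C5 rises to a double bond, and C5-N2 drops to a single bond. N9-N1 ends as the triple bond of dinitrogen.

Reading the reactant by its connections: C3 carries a methyl group, C4 carries a hydrogen, and two short bridges join them, one through N1 and N9, the other through N2 and C5. The third link between them runs through a methylene carbon and the carbon bearing the methyl and cyclopropyl groups. Once the nitrogen bridge has left, `CC1=NC=C[C@](C)(C2CC2)C1` remains, a six-membered ring holding one nitrogen.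

The step drawn here, read from left to right, is a retro-Diels-Alder loss of dinitrogen from the bicyclic adduct of an azine and an alkene.

Open questions for these notes. How high is the barrier of this step? What becomes of that number as the kind of energy changes? What does it come to at other levels on the same geometries? Where does the step end?

The convention comes before any number: barriers are counted from the reactant at its lowest located minimum; unless something else is named they are given in electronic energy, in the gas phase, at ωB97M-V/def2-TZVP//B3LYP-D3(BJ)/def2-SVP.

On that basis the saddle point stands at a barrier of 12.5 kcal/mol in electronic energy above the reactant at its lowest located minimum at ωB97M-V/def2-TZVP//B3LYP-D3(BJ)/def2-SVP in the gas phase.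

Now the ladder of energy kinds, one rung at a time. Zero-point energy is the next rung. The calculation has a barrier of 10.5 kcal/mol in electronic energy with zero-point energy above the reactant at its lowest located minimum at ωB97M-V/def2-TZVP//B3LYP-D3(BJ)/def2-SVP in the gas phase. Enthalpy is the rung above it. This rung carries a barrier of 10.9 kcal/mol in enthalpy above the reactant at its lowest located minimum at ωB97M-V/def2-TZVP//B3LYP-D3(BJ)/def2-SVP in the gas phase.

The free energy of activation is the difference in free energy between the saddle point and the starting minimum, the quantity that enters a rate constant.

Harmonic treatment of every mode is the plain case. Here the saddle point comes with a barrier of 10.0 kcal/mol in free energy (harmonic, 1 atm) above the reactant at its lowest located minimum at ωB97M-V/def2-TZVP//B3LYP-D3(BJ)/def2-SVP in the gas phase. Next, the low modes as Grimme treats them. That treatment yields a barrier of 10.2 kcal/mol in free energy (low modes after Grimme, 1 atm) above the reactant at its lowest located minimum at ωB97M-V/def2-TZVP//B3LYP-D3(BJ)/def2-SVP in the gas phase.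

The standard state is the final rung. The harmonic entry is a barrier of 10.0 kcal/mol in free energy (harmonic, 1 M) above the reactant at its lowest located minimum at ωB97M-V/def2-TZVP//B3LYP-D3(BJ)/def2-SVP in the gas phase. Its companion is a barrier of 10.2 kcal/mol in free energy (low modes after Grimme, 1 M) above the reactant at its lowest located minimum at ωB97M-V/def2-TZVP//B3LYP-D3(BJ)/def2-SVP in the gas phase.

Back to the bare energies, keeping the geometries and changing the method. On the geometries optimised at B3LYP-D3(BJ)/def2-SVP, the saddle point's and those of the minima on both sides, the barrier in electronic energy above the reactant at its lowest located minimum in the gas phase comes to 8.9 kcal/mol at B3LYP-D3(BJ)/def2-SVP, 11.5 kcal/mol at M06-2X/6-311+G(d,p), 11.5 kcal/mol at PBE0-D3(BJ)/def2-TZVP, 12.7 kcal/mol at ωB97X-D/6-311+G(d,p) and 12.5 kcal/mol at ωB97M-V/def2-TZVP.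

Now each shift on its own, for later reference. The first entry is simple: going from B3LYP-D3(BJ)/def2-SVP to M06-2X/6-311+G(d,p)//B3LYP-D3(BJ)/def2-SVP, in electronic energy in the gas phase, raises the barrier, counted from the reactant at its lowest located minimum, by 2.6 kcal/mol. For the next method, going from B3LYP-D3(BJ)/def2-SVP to PBE0-D3(BJ)/def2-TZVP//B3LYP-D3(BJ)/def2-SVP, in electronic energy in the gas phase, raises the barrier, counted from the reactant at its lowest located minimum, by 2.6 kcal/mol. For the third, going from B3LYP-D3(BJ)/def2-SVP to ωB97X-D/6-311+G(d,p)//B3LYP-D3(BJ)/def2-SVP, in electronic energy in the gas phase, raises the barrier, counted from the reactant at its lowest located minimum, by 3.8 kcal/mol.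

Last question: where the step ends, with the ring and dinitrogen as products. The calculation arrives at a reaction energy of -37.8 kcal/mol in electronic energy between the minima at the two ends of the path at B3LYP-D3(BJ)/def2-SVP in the gas phase. Beside that entry goes a reaction energy of -40.1 kcal/mol in electronic energy between the minima at the two ends of the path at ωB97M-V/def2-TZVP//B3LYP-D3(BJ)/def2-SVP in the gas phase.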